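What does this step do to its atoms, and how far is its reaction energy corrected?

The ring of five atoms in which the bonds change comes out of the reaction as drawn: `CC[N+:5](=[CH2:4])[O-:6].FC(F)[C:7](C1CC1)=[O:3]>>CC[N:5]1[CH2:4][O:3][C@:7](C(F)F)(C2CC2)[O:6]1`. As drawn, from left to right, this step is a 1,3-dipolar cycloaddition of a nitrone to a carbonyl group. On the left stand two molecules. The nitrone carries a methylene end, C4, double-bonded to N5; N5 bears an ethyl group and the formal positive charge, and the oxygen on it, O6, bears the formal negative charge. The partner is a ketone whose carbonyl carbon C7 is double-bonded to O3 and bears a difluoromethyl group and a cyclopropyl group. On the right stands one neutral molecule, built on a ring of C4, O3, C7, O6 and N5. Two bonds form: C4-O3 joins the methylene end of the nitrone to the carbonyl oxygen, and O6-C7 joins the nitrone oxygen to the carbonyl carbon. No bond breaks. C4-N5 drops to a single bond, and O3-C7 drops to a single bond. The formal charges on N5 and O6 are gone from the drawing. C7 now carries four different groups and is drawn as a stereocentre with one set configuration.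

The level is B3LYP-D3(BJ)/def2-SVP in the gas phase, for geometries and harmonic frequencies too; in this class two molecules become one; for both reaction energies the reactant side's energy is taken off the product side's: a difference between the separate, relaxed molecules of the two sides. The correction of this step is +3.5 kcal/mol: its reaction energy is -17.4 kcal/mol in electronic energy and -13.9 kcal/mol with zero-point energy. Every vibration keeps some energy even at absolute zero, its zero-point energy; two molecules end as one, so free motion has turned into further vibrations, and the product side holds more zero-point energy. Across all classes, over 22,029 computed steps in which two molecules become one (none larger than 28 non-hydrogen atoms), the corrections have their median at +4.5 kcal/mol; +3.4 kcal/mol to +5.6 kcal/mol holds four in five; so a step of no known class is estimated by its electronic reaction energy plus 4.5 kcal/mol, with 1.1 kcal/mol as the margin. That count is mostly of cycloadditions, though, and a whole class of any kind can lie outside its margin. In this one class 36 steps are counted: median correction +3.9 kcal/mol, four fifths of them between +3.4 kcal/mol and +4.5 kcal/mol; this step lies inside that range. With the class known, add 3.9 kcal/mol to a further step's electronic reaction energy to get the one with zero-point energy, with a margin of 0.6 kcal/mol, as far as that range reaches from the median; the margins told here describe the correction's spread, not the reaction energy's accuracy. For this step the count of molecules alone leads to -12.9 kcal/mol, the calculation to -13.9 kcal/mol: a gap of 1.0 kcal/mol, inside the count's margin of 1.1 kcal/mol. By the class's rule the estimate is -17.4 kcal/mol plus 3.9 kcal/mol, or -13.5 kcal/mol: a gap of 0.4 kcal/mol to the computed -13.9 kcal/mol, inside that rule's margin of 0.6 kcal/mol; the nearer estimate is the class's.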